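The two reactions as drawn are, for the methyl member, `C[Si](C)(C)[C:2](=[O:6])[CH:10]=[C:3]=[O:1].C[C:5]#[CH:4]>>C[Si](C)(C)[c:2]1[o:6][c:5](C)[cH:4][c:3](=[O:1])[cH:10]1`, and for the methoxy member, `C[Si](C)(C)[C:2](=[O:6])[CH:10]=[C:3]=[O:1].CO[C:5]#[CH:4]>>CO[c:5]1[o:6][c:2]([Si](C)(C)C)[cH:10][c:3](=[O:1])[cH:4]1`. Taken from left to right as drawn, the one reaction is a [4+2] cycloaddition of an alpha-oxoketene with an alkyne to a 4H-pyran-4-one and so is the other.

The single change between the two structures is the group on C5: a methyl group in the methyl member, and in the methoxy member a methoxy group, bound to C5 through its oxygen. On the left-hand side of each reaction stand two molecules: the alpha-oxoketene, with a trimethylsilyl group on the ketone carbon C2, and a terminal alkyne, whose C4 carries hydrogen. The right-hand side holds one molecule, built on a six-membered ring with one oxygen atom among its members and a carbonyl group on the ring. Its ring atoms run O6, C2, C10, C3, C4, C5. Two bonds are new on this side: O6-C5 and C3-C4. No bond is gone outright. O6-C2 drops to a single bond, C10-C3 drops to a single bond, C2-C10 rises to a double bond, and C5-C4 drops from a triple to a double bond. The changed group stands directly on an atom whose bonds change: on the left-hand side on the alkyne carbon C5, on the right-hand side on the ring carbon C5, bonded to O6 and C4.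

The four reaction energies are electronic energies, computed for the gas phase; at neither level is a structure relaxed again: reactants and products stand as optimised at B3LYP-D3(BJ)/def2-SVP; lower means more negative or less positive, and a lower member is named only where the two differ by more than 1.0 kcal/mol; for both members the reaction energy is taken between the separate, relaxed molecules of the two sides, right-hand side less left-hand side. The reaction energies at M06-2X/def2-TZVP are -62.3 kcal/mol (the methyl member) and -73.6 kcal/mol (the methoxy member); the difference comes to 11.3 kcal/mol, and the lower value belongs to the methoxy member. At ωB97M-V/def2-TZVP the reaction energy of the methyl member is -62.9 kcal/mol and that of the methoxy member -74.7 kcal/mol: a difference of 11.8 kcal/mol, and the methoxy member lies lower. The difference, the methoxy member's reaction energy less the methyl member's, is what a formal exchange would cost or give: the methoxy member's reaction forwards together with the methyl member's backwards. Between M06-2X/def2-TZVP and ωB97M-V/def2-TZVP the shifts in reaction energy are -0.6 kcal/mol for the methyl member, -1.1 kcal/mol for the methoxy member; the difference reads -11.3 kcal/mol at M06-2X/def2-TZVP and -11.8 kcal/mol at ωB97M-V/def2-TZVP and so changes by 0.5 kcal/mol. Within the class (333 counted pairs from 229 reactions), the median shift of a reaction energy is 0.5 kcal/mol in size, the median change of a difference 0.3 kcal/mol; eight in ten differences change by 0.6 kcal/mol or less; a lower member can be named at M06-2X/def2-TZVP in 214 pairs: at ωB97M-V/def2-TZVP the same member is lower in 202, the other in none, and the call is too close in 12; this pair was itself counted. In the case of one more pair from this class, carry the difference at M06-2X/def2-TZVP over unchanged; eight times out of ten the difference at ωB97M-V/def2-TZVP lies within 0.6 kcal/mol of that; the ranking is kept in 202 of 214 ranked pairs; the 0.3 kcal/mol of a difference compares with 0.5 kcal/mol for a reaction energy on its own: larger, though not double; agreement between the two settings is counted; the accuracy of either level is a separate matter. This pair: a change of 0.5 kcal/mol in the difference, within the 0.6 kcal/mol that covers eight pairs in ten; the methoxy member stays the lower member, at M06-2X/def2-TZVP and at ωB97M-V/def2-TZVP.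

How often such an estimate holds was counted on some computed cases of the class; for further cases it may hold less often.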